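Which groups sit on the reacting atoms, as drawn? In `[H]/[N:1]=[CH:2]/O`, N1 bears one hydrogen and a double bond to C2, and C2 bears a hydroxyl group and one hydrogen. In `C[N:5](C)[C:3](=O)O`, N5 bears two methyl groups and a single bond to C3, and C3 bears a carbonyl oxygen and a hydroxyl group. The product drawn from these two molecules is `C[N:5](C)[NH:1][CH:2](O)[C:3](=O)O`.

Which class of step is this? A class here gathers steps in which the same bonds change; in this step a carbon-carbon bond forms, a nitrogen-nitrogen bond forms, a carbon-nitrogen bond breaks and a carbon-nitrogen double bond becomes a single bond; its fellow members are steps that start from two molecules, from a public data set, recomputed here. Membership goes by the changing bonds and by which of them share an atom, not by what else the molecules bear; the largest member has 10 non-hydrogen atoms.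

Which bonds change between the labelled atoms? N5-C3 breaks, which parts the dimethylamino nitrogen from the carbon of the carboxyl group. N5-N1 forms, joining that nitrogen to the nitrogen of the smaller molecule. C3-C2 forms, joining the carboxyl carbon to the carbon that bears the hydroxyl group of the smaller molecule. C2-N1 drops to a single bond. At the saddle point the reacting atoms N1, C2, C3 and N5 form a ring of four atoms.

What does the product hold that is new? N5, N1, C2 and C3 stand in an open chain, in that sequence. N1 bears N5, C2 and one hydrogen, and C2 bears N1, C3, a hydroxyl group and one hydrogen.

In this class two molecules meet at the saddle point; its barriers here are measured from the separated molecules, at B3LYP-D3(BJ)/def2-SVP, gas phase, on that level's own geometries and harmonic frequencies. A barrier with zero-point energy is the electronic barrier plus the change in the energy that vibrations retain at absolute zero. This step's barrier: 81.9 kcal/mol in electronic energy, 81.7 kcal/mol with zero-point energy; the correction is -0.2 kcal/mol. Counted over 44 of the class's steps, the correction has a median of +0.7 kcal/mol; the middle four fifths reach from 0.0 kcal/mol to +1.3 kcal/mol; the step told here lies under that range. Adding 0.7 kcal/mol to the electronic barrier of each of these steps gave the one with zero-point energy to within 0.7 kcal/mol in at least four cases in five: the margin to keep. Checked on this step itself: 82.6 kcal/mol from the rule, 81.7 kcal/mol from the calculation, a distance of 0.9 kcal/mol, outside the margin.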